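Start with what the drawing can vouch for. The azomethine ylide `C/[N+:7]([CH2-:9])=[CH:6]/C` meets a terminal alkyne in both reactions. One alkyne is `COCC[C:2]#[CH:5]`, in the methoxymethyl member; the other is `COC(=O)OC[C:2]#[CH:5]`, in the methoxycarbonyloxy member. The reaction of the methoxymethyl member is drawn as `C/[N+:7]([CH2-:9])=[CH:6]/C.COCC[C:2]#[CH:5]>>COCC[C:2]1=[CH:5][CH2:9][N:7](C)[C@@H:6]1C`. Two bonds form, C6-C2 and C9-C5, and a ring of five atoms closes: C2 and C5 come from the alkyne, and C6, N7 and C9 from the ylide. C5 carries a hydrogen, and C2 carries the side chain through a methylene. That methylene is common to both members, and the varied group sits on it. The first atom of that group stands two bonds from C2. The change thus lies away from the reacting atoms, on neither C2 nor C5.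

Can a group placed there reach the triple bond at all? The forecaster reasoned that the carbonate oxygen would be felt directly at C2 and C5. It reasoned that this pull would lower the empty orbital of the alkyne. The ether oxygen was thought to pull more weakly across two saturated carbons. The forecaster expected the methoxycarbonyloxy member to have the lower barrier and guessed a size for the gap.

Unless the sentence names something else, read every energy as electronic energy at ωB97M-V/def2-TZVP on geometries from B3LYP-D3(BJ)/def2-SVP in the gas phase and every barrier as measured from the separated molecules. On the order of the two barriers: the blind forecast that the methoxycarbonyloxy member would have the lower barrier holds: the barrier in electronic energy above the separated molecules at ωB97M-V/def2-TZVP//B3LYP-D3(BJ)/def2-SVP in the gas phase for the methoxymethyl member, 2.2 kcal/mol, is higher than that for the methoxycarbonyloxy member, -2.0 kcal/mol. The blind forecast of 1.5 kcal/mol for the gap by which the methoxycarbonyloxy member would lie below the other, both barriers taken in electronic energy above the separated molecules at ωB97M-V/def2-TZVP//B3LYP-D3(BJ)/def2-SVP in the gas phase, came out 2.7 kcal/mol too small.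

What, then, is the gap itself? The barrier in electronic energy above the separated molecules at ωB97M-V/def2-TZVP//B3LYP-D3(BJ)/def2-SVP in the gas phase of the methoxycarbonyloxy member lies 4.2 kcal/mol below that of the methoxymethyl member.

An energy gap alone does not say where in the structures to look. What has to be known next is how far each new bond has come and what charge sits on the reacting atoms. Charges are IAO charges and bond orders are Wiberg bond orders in the IAO basis, at B3LYP-D3(BJ)/def2-SVP. In each member the reacting atoms at the transition state form a ring of five atoms. The side chain hangs on C2, and the bond to ask about there is C6-C2, with C9-C5 as its partner. Does C6-C2 differ in progress from C9-C5 in either member? C9-C5 and C6-C2 are about equally far along at the transition state of the methoxymethyl member, and at the transition state of the methoxycarbonyloxy member, C9-C5 and C6-C2 are about equally far along. And where on the path does each transition state stand? The transition state is early in both members.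

What of the two members laid beside each other? The two members are about the same in the share of its change in bond order that C6-C2 has made, the share of its change in bond order that C9-C5 has made, the charge on C6, the charge on C9 and the charge on C2, all at the transition state. And C5, the alkyne carbon that carries the hydrogen? The charge on C5 at the transition state of the methoxycarbonyloxy member, -0.24 e, is more positive than that at the transition state of the methoxymethyl member, -0.28 e.

The step ends at `COCCC1=CCN(C)[C@@H]1C` and `COC(=O)OCC1=CCN(C)[C@H]1C`. What energy separates each of these from its starting molecules? The reaction energy in electronic energy between the separate, relaxed molecules of the two sides at ωB97M-V/def2-TZVP//B3LYP-D3(BJ)/def2-SVP in the gas phase for the methoxycarbonyloxy member, -88.1 kcal/mol, is lower than that for the methoxymethyl member, -85.1 kcal/mol.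

One question remains: on the level used for the geometries, how do the two barriers stand? The barrier in electronic energy above the separated molecules at B3LYP-D3(BJ)/def2-SVP in the gas phase for the methoxymethyl member, -0.4 kcal/mol, is higher than that for the methoxycarbonyloxy member, -5.0 kcal/mol.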